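`C[C:2](C)=[S+:9][O-:5].COC(C[C:4]#[CH:6])OC>>COC(C[C:4]1=[CH:6][C:2](C)(C)[S:9][O:5]1)OC`

`C[C:2](C)=[S+:9][O-:5].CC(=O)N(C)C[C:4]#[CH:6]>>CC(=O)N(C)C[C:4]1=[CH:6][C:2](C)(C)[S:9][O:5]1`

The two reactions shown share their class: either one, taken from left to right as drawn, is a 1,3-dipolar cycloaddition of a sulfine (a thiocarbonyl oxide) to an alkyne.

The single change between the two structures lies in the alkyne: the dimethoxymethyl member carries a dimethoxymethyl group where the acetyl(methyl)amino member carries an acetyl(methyl)amino group. The left-hand side of each reaction holds two separate molecules, the sulfine `C[C:2](C)=[S+:9][O-:5]` and an alkyne, `[CH:6]#[C:4]CC(OC)OC` in the dimethoxymethyl member and `[CH:6]#[C:4]CN(C)C(C)=O` in the acetyl(methyl)amino member. In the sulfine, C2 bears two methyl groups and a double bond to S9; S9 has a positive formal charge and is bonded to O5, which has a negative one. In the alkyne, C4 and C6 share a triple bond, and C6 is the terminal carbon. The right-hand side of each reaction is one molecule, `COC(C[C:4]1=[CH:6][C:2](C)(C)[S:9][O:5]1)OC` in the dimethoxymethyl member and `CC(=O)N(C)C[C:4]1=[CH:6][C:2](C)(C)[S:9][O:5]1` in the acetyl(methyl)amino member, with an uncharged five-membered ring of C2, S9, O5, C4 and C6. Two bonds form, C2-C6 and O5-C4. C2-S9 drops to a single bond, and C6-C4 is a double bond on the right-hand side. On both sides, the changed group stands on a methylene carbon bonded to C4, one carbon further off from the ring atoms. That methylene carbon is joined to a carbon bearing two methoxy groups in the dimethoxymethyl member, and to a nitrogen bearing a methyl and an acetyl group in the acetyl(methyl)amino member.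

One definition serves both members: right-hand side less left-hand side, taken between the separate, relaxed molecules of the two sides; the four reaction energies are computed at B3LYP-D3(BJ)/def2-SVP for the gas phase; the structures of reactants and products were optimised once, at B3LYP-D3(BJ)/def2-SVP, and their harmonic frequencies come from that level too; a difference of 1.0 kcal/mol or less is too close to call; above that, the lower reaction energy is the more negative or less positive one; each free energy is that of ideal gases at 1 atm and 298.15 K; where two molecules become one, the free motion of two is traded for vibration in one, and the entropy so lost puts the reaction energy in free energy above the electronic one. In electronic energy the dimethoxymethyl member shows a reaction energy of -61.2 kcal/mol, the acetyl(methyl)amino member one of -62.8 kcal/mol; the acetyl(methyl)amino member's reaction energy is the lower of the two, by 1.6 kcal/mol. Taken in free energy, the reaction energy is -43.8 kcal/mol in the dimethoxymethyl member's case and -45.5 kcal/mol in the acetyl(methyl)amino member's; the acetyl(methyl)amino member's reaction energy is the lower of the two, by 1.7 kcal/mol. The difference, the acetyl(methyl)amino member's reaction energy less the dimethoxymethyl member's, is itself a reaction energy: that of a formal exchange, the acetyl(methyl)amino member's reaction run forwards and the dimethoxymethyl member's run backwards. From electronic energy to free energy, +17.4 kcal/mol is the shift of the dimethoxymethyl member's reaction energy and +17.3 kcal/mol that of the acetyl(methyl)amino member's; the difference was -1.6 kcal/mol and becomes -1.7 kcal/mol: a change of 0.1 kcal/mol. For this class the count runs over 566 pairs, which draw on 461 reactions: this change of the kind of energy shifts a reaction energy by 17.2 kcal/mol and the difference within a pair by 0.6 kcal/mol, median sizes; in eight pairs out of ten the difference changes by at most 1.0 kcal/mol; 435 pairs can be ranked in electronic energy, and in free energy the ranking is unchanged in 403, reversed in none and lost, as too close, in 32; this pair was itself counted. For one more pair from the class, no correction is applied: the difference in electronic energy is taken over in free energy, and eight times out of ten that misses by 1.0 kcal/mol or less; of the 435 ranked pairs the ranking survives in 403; the 0.6 kcal/mol of a difference compares with 17.2 kcal/mol for a reaction energy on its own: at least double; agreement between the two settings is counted; the accuracy of the harmonic treatment is a separate matter. This pair: a change of 0.1 kcal/mol in the difference, within the 1.0 kcal/mol that covers eight pairs in ten; and the acetyl(methyl)amino member keeps the lower reaction energy from electronic energy to free energy.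

How often such an estimate holds was counted on some computed cases of the class; for further cases it may hold less often.

The def2-SVP basis is too small for the bonds of oxidised sulfur. With the geometries unchanged, a better level, ωB97M-V/def2-TZVP, gives electronic reaction energies of -49.9 kcal/mol for the dimethoxymethyl member and -51.2 kcal/mol for the acetyl(methyl)amino member.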